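Start with what the drawn structures carry. In the azide `FC(F)(F)c1ccc([N:7]=[N+:8]=[N-:2])cc1` the inner nitrogen N7 sits directly on a benzene ring that holds a trifluoromethyl group at the position opposite, N8 is the middle nitrogen with the formal positive charge, and N2 is the free end with the formal negative charge. In the alkene `CO[CH:4]=[CH2:9]` the carbon C4 bears the methoxy group, while C9 is a plain methylene end. The product `CO[C@@H:4]1[N:7](c2ccc(C(F)(F)F)cc2)[N:8]=[N:2][CH2:9]1` tells how the partners join. N7-C4 forms and N2-C9 forms, so the aryl nitrogen ends up beside the methoxy carbon. C4-C9 and N7-N8 each drop to a single bond. The ring of the product, as drawn, holds three nitrogens and two carbons. At the saddle point the reacting atoms form a ring of five atoms.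

The saddle point and the minima on both sides were optimised at B3LYP-D3(BJ)/def2-SVP, and every other level named below is a single point on those structures. A word on conventions comes next: what follows is electronic energy at B3LYP-D3(BJ)/def2-SVP in the gas phase wherever nothing else is named, with each barrier counted from the separated molecules.

How high is the barrier at the geometry's own level, and what do the other levels make of the same step? In the calculation, with the saddle point and the minima on both sides kept as optimised at B3LYP-D3(BJ)/def2-SVP, the barrier in electronic energy above the separated molecules in the gas phase comes to 11.8 kcal/mol at B3LYP-D3(BJ)/def2-SVP, 18.1 kcal/mol at B3LYP/def2-SVP, 15.0 kcal/mol at PBE0-D3(BJ)/def2-TZVP, 16.1 kcal/mol at ωB97X-D/def2-SVP and 20.1 kcal/mol at ωB97X-D/def2-TZVP.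

What does each level say about the energy released on closing the ring? The geometry's own level has a reaction energy in electronic energy between the separate, relaxed molecules of the two sides at B3LYP-D3(BJ)/def2-SVP in the gas phase that comes to -28.9 kcal/mol. With the dispersion term left out, the calculation finds a reaction energy in electronic energy between the separate, relaxed molecules of the two sides at B3LYP/def2-SVP//B3LYP-D3(BJ)/def2-SVP in the gas phase that comes to -21.6 kcal/mol. Next stands a reaction energy in electronic energy between the separate, relaxed molecules of the two sides at PBE0-D3(BJ)/def2-TZVP//B3LYP-D3(BJ)/def2-SVP in the gas phase that comes to -31.6 kcal/mol. Then come a reaction energy in electronic energy between the separate, relaxed molecules of the two sides at ωB97X-D/def2-SVP//B3LYP-D3(BJ)/def2-SVP in the gas phase that comes to -35.9 kcal/mol and a reaction energy in electronic energy between the separate, relaxed molecules of the two sides at ωB97X-D/def2-TZVP//B3LYP-D3(BJ)/def2-SVP in the gas phase that comes to -29.3 kcal/mol.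

What remains is how each barrier stands against that of the geometry's own level, in the same order. As for the dispersion term, at B3LYP-D3(BJ)/def2-SVP, in electronic energy, the D3(BJ) dispersion term lowers the barrier, counted from the separated molecules, by 6.3 kcal/mol. Going from B3LYP-D3(BJ)/def2-SVP to PBE0-D3(BJ)/def2-TZVP//B3LYP-D3(BJ)/def2-SVP, in electronic energy in the gas phase, raises the barrier, counted from the separated molecules, by 3.2 kcal/mol. Going from B3LYP-D3(BJ)/def2-SVP to ωB97X-D/def2-SVP//B3LYP-D3(BJ)/def2-SVP, in electronic energy in the gas phase, raises the barrier, counted from the separated molecules, by 4.3 kcal/mol. Going from B3LYP-D3(BJ)/def2-SVP to ωB97X-D/def2-TZVP//B3LYP-D3(BJ)/def2-SVP, in electronic energy in the gas phase, raises the barrier, counted from the separated molecules, by 8.3 kcal/mol.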